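`COC(=O)[N-:1]/[N+:6](C)=[N:8]/C.N#C[C:9](C#N)=[CH2:3]>>COC(=O)[N:1]1[N:6](C)[N:8](C)[C:9](C#N)(C#N)[CH2:3]1`

`CC[N-:1]/[N+:6](C)=[N:8]/C.N#C[C:9](C#N)=[CH2:3]>>CC[N:1]1[N:6](C)[N:8](C)[C:9](C#N)(C#N)[CH2:3]1`

The pair shown is made of two reactions of a single class: each time, from left to right as drawn, a 1,3-dipolar cycloaddition of an azimine to an alkene.

One change separates the two structures: the group on N1 is methoxycarbonyl in the methoxycarbonyl member and ethyl in the ethyl member. On the left-hand side of each reaction stand two molecules. One is the azimine, a chain of three nitrogens, N1, N6 and N8, with a methyl group on N6 and another on N8; N1 carries the formal negative charge, N6 the formal positive charge, and N6 and N8 are joined by a double bond. The other is the alkene, with two cyano groups on C9 and a methylene end at C3, and a double bond between C9 and C3. On the right-hand side of each stands one molecule, a five-membered ring of N1, N6, N8, C9 and C3, with no formal charges. Two bonds form, the same pair in both members: N8-C9 and N1-C3. N8-N6 drops to a single bond, and C9-C3 drops to a single bond. No bond breaks as drawn. The changed group sits directly on N1, an atom that takes one of the new bonds. In the methoxycarbonyl member N1 holds the carbonyl carbon of the ester group, in the ethyl member the methylene carbon of the ethyl group. On the right-hand side the group is on N1 as well, now a ring atom bonded to C3.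

Structures are not part of the comparison: reactants and products are those optimised at B3LYP-D3(BJ)/def2-SVP for both levels; lower means further towards the negative; at 1.0 kcal/mol or less apart, two reaction energies are too close to call; both reaction energies are defined alike: the difference between the separate, relaxed molecules of the two sides, with the left-hand side subtracted; neither the kind of energy nor the medium changes: each number is an electronic reaction energy in the gas phase.

At B3LYP/def2-SVP, -28.7 kcal/mol is computed as the reaction energy of the methoxycarbonyl member, -17.8 kcal/mol as that of the ethyl member, so that the methoxycarbonyl member lies 10.9 kcal/mol lower.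

Taken at B3LYP-D3(BJ)/def2-SVP, the reaction energy is -38.4 kcal/mol in the methoxycarbonyl member's case and -28.2 kcal/mol in the ethyl member's; the methoxycarbonyl member's reaction energy is the lower of the two, by 10.2 kcal/mol.

Run the ethyl member's reaction forwards and the methoxycarbonyl member's backwards, on paper: the energy of that exchange is the ethyl member's reaction energy less the methoxycarbonyl member's.

Between B3LYP/def2-SVP and B3LYP-D3(BJ)/def2-SVP the shifts in reaction energy are -9.7 kcal/mol for the methoxycarbonyl member, -10.4 kcal/mol for the ethyl member; the difference between the two changes by 0.7 kcal/mol, from +10.9 kcal/mol to +10.2 kcal/mol.

From 222 reactions of this class 300 pairs were formed and counted: a reaction energy shifts by 9.4 kcal/mol in the median, a difference by 0.5 kcal/mol (sizes only); eight in ten differences change by 1.1 kcal/mol at most; of 228 pairs with a lower member at B3LYP/def2-SVP, that member is still the lower at B3LYP-D3(BJ)/def2-SVP in 213, the other one in none, and the call is too close in 15; this pair was itself counted for the class.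

If a pair is a new one of this class, no correction is applied: the difference at B3LYP/def2-SVP is taken over at B3LYP-D3(BJ)/def2-SVP, and eight times out of ten that misses by 1.1 kcal/mol or less; in 213 of the 228 ranked pairs the lower member stays the same; one reaction energy alone shifts by 9.4 kcal/mol in the median, at least double the 0.5 kcal/mol of a difference; what is measured is the change of level, not the error of either level.

For this pair the rule is off by 0.7 kcal/mol, a miss within the 1.1 kcal/mol that covers eight pairs in ten; the ranking is the same both times: the methoxycarbonyl member lies lower at B3LYP/def2-SVP and at B3LYP-D3(BJ)/def2-SVP.

How often such an estimate holds was counted on some computed cases of the class; for further cases it may hold less often.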